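`FC(F)(F)[C:8]([CH:9]=[CH2:3])=[CH2:7].C1CC1[CH:1]=[O:4]>>FC(F)(F)[C:8]1=[CH:9][CH2:3][O:4][C@@H:1](C2CC2)[CH2:7]1`

`C[C:8]([CH:9]=[CH2:3])=[CH2:7].C1CC1[CH:1]=[O:4]>>C[C:8]1=[CH:9][CH2:3][O:4][C@H:1](C2CC2)[CH2:7]1`

Read from left to right, both reactions drawn here are of one class: each is a hetero-Diels-Alder reaction of a diene with a heterodienophile.

The single change between the two structures is the group on C8: the trifluoromethyl member carries a trifluoromethyl group there, the methyl member a methyl group. Everything else on the page is shared. The diene in each is a four-carbon chain, C7, C8, C9 and C3, with double bonds at C7-C8 and C9-C3; C7 and C3 are its two methylene ends. Its partner is the same aldehyde in both reactions, a carbonyl with C1 as the carbon and O4 as the oxygen, and a cyclopropyl ring on C1. Two bonds form: C7-C1 and C3-O4. Nothing breaks outright. C1-O4 drops to a single bond, C7-C8 and C9-C3 each drop to a single bond, and C8-C9 rises to a double bond. The changed group stands on an inner carbon of the diene: C8 makes no new bond to another atom and loses none, and it is next to C7, which gains the new bond to C1. Each product is a six-membered ring of five carbons and one oxygen, running C7, C8, C9, C3, O4, C1. The changed group stays on C8, now an alkene carbon, and the cyclopropyl ring stays on C1, now a ring carbon bonded to O4.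

Two barriers that lie 1.0 kcal/mol or less apart count as too close to call; the kind of energy and the level stay the same throughout: electronic energy, at B3LYP-D3(BJ)/def2-SVP; one set of geometries, from the gas phase, serves both media; both members' barriers are counted from the separated molecules.

The trifluoromethyl member comes to a barrier of 21.8 kcal/mol in the gas phase, the methyl member to one of 23.2 kcal/mol; between the two lies a gap of 1.4 kcal/mol, the trifluoromethyl member being the lower.

In a conductor-like polarizable continuum model of toluene one finds a barrier of 22.5 kcal/mol for the trifluoromethyl member and of 23.6 kcal/mol for the methyl member: the two lie 1.1 kcal/mol apart, and the trifluoromethyl member has the lower barrier.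

The trifluoromethyl member's barrier moves by +0.7 kcal/mol from the gas phase to the conductor-like model of toluene, the methyl member's by +0.4 kcal/mol; the gap between the two, counted as the methyl member's barrier less the trifluoromethyl member's, changes from +1.4 kcal/mol to +1.1 kcal/mol, by 0.3 kcal/mol.

For the 507 pairs counted in this class, which 515 reactions make up, a barrier's move has a median size of 0.5 kcal/mol, a gap's move one of 0.3 kcal/mol, and eight of ten gaps move by no more than 0.7 kcal/mol; 355 of the pairs have a gap that is called in the gas phase: in the conductor-like model of toluene the order is kept in 337 of these, turned round in none and too close to call in 18; this pair is one of those counted.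

With a further pair of the class in view, the gap in the gas phase stands for the gap in the conductor-like model of toluene, give or take 0.7 kcal/mol in eight cases of ten; the barriers themselves move somewhat further: 0.5 kcal/mol in the median against 0.3 kcal/mol, less than twice as far; these numbers leave aside how near the continuum model comes to the truth.

The gap of this pair moves by 0.3 kcal/mol, which lies within the 0.7 kcal/mol that covers eight cases of ten; the order of the two holds, with the trifluoromethyl member the lower in the gas phase as in the conductor-like model of toluene.

How often such an estimate holds was counted on some computed cases of the class; for further cases it may hold less often.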